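`C/[CH:8]=[CH:3]/[CH:1]=[CH:6]/C=O.FC(F)[CH:4]=[O:7]>>C[C@H:8]1[CH:3]=[CH:1][C@@H:6](C=O)[C@H:4](C(F)F)[O:7]1`

`CO/[CH:6]=[CH:1]/[CH:3]=[CH:8]/C.FC(F)[CH:4]=[O:7]>>CO[C@H:6]1[CH:1]=[CH:3][C@@H:8](C)[O:7][C@@H:4]1C(F)F`

One class holds both reactions shown: taken from left to right as drawn, either one is a hetero-Diels-Alder reaction of a diene with a heterodienophile.

Both reactions share one heterodienophile, the aldehyde with a difluoromethyl group on C4 and the carbon-oxygen double bond C4-O7. Both also share a four-carbon chain of C8, C3, C1 and C6 with two double bonds and a methyl group on C8. These two separate molecules stand on the left-hand side of each reaction. On the right-hand side of each stands a single molecule, a six-membered ring of C8, C3, C1, C6, C4 and O7. The right-hand side has two new bonds, C6-C4 and C8-O7, which the left-hand side lacks. C4-O7 drops to a single bond, C6-C1 drops to a single bond, C3-C8 drops to a single bond, and C1-C3 rises to a double bond. The one group that is changed stands directly on C6, an atom whose bonds change. On the left-hand side C6 is an end of the diene, and on the right-hand side it is a ring carbon bonded to C4. The formyl member has a formyl group there, attached through its carbon; the methoxy member has a methoxy group there, attached through its oxygen.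

Reactants and products keep the structures optimised at B3LYP-D3(BJ)/def2-SVP, at whichever level their energy is computed; reaction energies are ranked with their signs, the more negative being the lower, and not ranked at 1.0 kcal/mol or less apart; what is compared throughout is the electronic reaction energy in the gas phase; for both members the reaction energy is taken between the separate, relaxed molecules of the two sides, right-hand side less left-hand side.

For the reaction energy at B3LYP/def2-SVP the calculation returns -17.6 kcal/mol for the formyl member and -18.6 kcal/mol for the methoxy member; with a difference of 1.0 kcal/mol no lower member is named.

The formyl member has a reaction energy of -25.8 kcal/mol at B3LYP-D3(BJ)/def2-SVP, the methoxy member one of -27.3 kcal/mol; the two differ by 1.5 kcal/mol, with the methoxy member the lower.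

Run the methoxy member's reaction forwards and the formyl member's backwards, on paper: the energy of that exchange is the methoxy member's reaction energy less the formyl member's.

Between B3LYP/def2-SVP and B3LYP-D3(BJ)/def2-SVP the shifts in reaction energy are -8.2 kcal/mol for the formyl member, -8.7 kcal/mol for the methoxy member: the difference goes from -1.0 kcal/mol to -1.5 kcal/mol, a change of 0.5 kcal/mol.

For 1,499 counted pairs from 1,358 reactions of the class, 0.4 kcal/mol is the median size of a difference's change, 6.8 kcal/mol that of a reaction energy's shift; in eight pairs out of ten the change is 1.3 kcal/mol or less; a lower member is named at B3LYP/def2-SVP in 1,148 pairs; at B3LYP-D3(BJ)/def2-SVP that member stays lower in 1,013, gives way in 6, and the call is too close in 129; this pair is one of the pairs counted for the class.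

Given a further pair from this class, the difference at B3LYP/def2-SVP is kept as the estimate at B3LYP-D3(BJ)/def2-SVP, with 1.3 kcal/mol either way covering eight cases out of ten; the ranking is kept in 1,013 of 1,148 ranked pairs; a difference changes by 0.4 kcal/mol in the median, a reaction energy on its own shifts by 6.8 kcal/mol: at least twice as much; the accuracy of either level is not what these counts test.

This pair: a change of 0.5 kcal/mol in the difference, within the 1.3 kcal/mol that covers eight pairs in ten; the call is too close at B3LYP/def2-SVP; at B3LYP-D3(BJ)/def2-SVP the lower reaction energy belongs to the methoxy member.

How often such an estimate holds was counted on some computed cases of the class; for further cases it may hold less often.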